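`C[C@:7]1(c2cccc(C#N)c2)[CH:2]=[CH:1][O:8]1`

A methyl group and a phenyl ring sit on C7 of the reactant `C[C@:7]1(c2cccc(C#N)c2)[CH:2]=[CH:1][O:8]1`, and the phenyl ring carries a cyano group meta to C7; the product as drawn is `C/[C:7](c1cccc(C#N)c1)=[CH:2]/[CH:1]=[O:8]`. As drawn, from left to right, this step is a four-electron ring opening of a 2H-oxete. The reactant holds a four-membered ring of three carbons and one oxygen. Within that ring, O8 is bonded to C7 and to C1, C1 is joined to C2 by the ring double bond, and C2 is joined to C7 by a single bond. C1 and C2 each bear one hydrogen and nothing else beyond their ring bonds. C7 is the saturated carbon of the ring: its four different groups, the methyl group, the phenyl ring, C2 and O8, make it a stereocentre as drawn. O8 has no substituent. Four bonds change, all among C1, C2, C7 and O8, and the methyl group, the phenyl ring and its cyano group stay as drawn. O8-C7 breaks, which opens the ring. O8-C1 rises to a double bond. C2-C7 rises to a double bond. C1-C2 drops to a single bond. What is new in the product is an open chain with an aldehyde group at C1, joined through C2 to a carbon-carbon double bond. C7 now bears the methyl group and the phenyl ring on that double bond and is a stereocentre no longer. As drawn, the methyl group stands trans to C1 across C2-C7. Geometries from B3LYP-D3(BJ)/def2-SVP; on them electronic energies in the gas phase, barriers from the reactant at its lowest located minimum. This step's barrier is 22.3 kcal/mol at B3LYP-D3(BJ)/def2-SVP and 19.9 kcal/mol at B3LYP-D3(BJ)/def2-TZVP: it moves by -2.4 kcal/mol. In its class, 206 steps computed alike, the same change comes to -1.8 kcal/mol in the median and to between -2.4 kcal/mol and -1.3 kcal/mol in eight of ten: this step lies at the lower edge of that span. What to allow for on a next step of this class computed alike: 0.6 kcal/mol around the barrier at B3LYP-D3(BJ)/def2-SVP with the class's median added, as in eight of ten or more of these steps. For this step too the sum came within the allowance: 20.5 kcal/mol, 0.6 kcal/mol from its barrier at B3LYP-D3(BJ)/def2-TZVP.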